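`O=[N+]([O-])c1cccc([C:2]([CH:4]=[C:8]=[O:10])=[O:1])c1.C1C[C:3](=[O:9])C1`

What happens to this reaction when the 3-nitrophenyl group on C2 is exchanged for a dimethoxymethyl group?

Start with the drawing, here for the 3-nitrophenyl member: `O=[N+]([O-])c1cccc([C:2]([CH:4]=[C:8]=[O:10])=[O:1])c1.C1C[C:3](=[O:9])C1>>O=[N+]([O-])c1cccc([C:2]2=[CH:4][C:8](=[O:10])[O:9][C:3]3(CCC3)[O:1]2)c1`. C2 carries the carbonyl oxygen O1 and is bonded to C4. C4 is joined to the ketene carbon C8, which bears O10. The partner in both members is cyclobutanone, `[O:9]=[C:3]1CCC1`, with its carbonyl carbon C3 double-bonded to O9. Two new bonds form: O1-C3 and C8-O9. In the product, O1-C2 has dropped to a single bond, C2-C4 has risen to a double bond, and C4-C8 and C3-O9 have each dropped to a single bond.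

The group that varies stands on C2. C2 forms no new bond, but it is bonded directly to O1, which does. In the first member, C2 bears a benzene ring with the nitro group in the meta position. In the second, `COC(OC)[C:2](=[O:1])[CH:4]=[C:8]=[O:10]`, C2 bears a saturated carbon with two methoxy groups.

From these structures the forecaster reasoned that a lone pair on O9 would push into C8. The forecaster argued that the barrier should depend on how low the accepting orbital of the stretch from O1 to C8 lies. The forecaster expected the nitro group to pull that orbital down through the conjugated ring. The dimethoxymethyl group should withdraw through its two oxygens, but its saturated carbon could extend no conjugation. The forecaster concluded that the 3-nitrophenyl member would have the lower barrier and guessed a figure for the gap.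

Barriers are counted from the separated molecules; unless something else is named they are given in electronic energy, in the gas phase, at ωB97M-V/def2-TZVP//B3LYP-D3(BJ)/def2-SVP. On the order of the two members, the blind forecast that the 3-nitrophenyl member would have the lower barrier holds: the barrier in electronic energy above the separated molecules at ωB97M-V/def2-TZVP//B3LYP-D3(BJ)/def2-SVP in the gas phase for the dimethoxymethyl member, 3.6 kcal/mol, is higher than that for the 3-nitrophenyl member, 2.4 kcal/mol. The blind forecast of 2.0 kcal/mol for the gap by which the 3-nitrophenyl member would lie below the other, both barriers taken in electronic energy above the separated molecules at ωB97M-V/def2-TZVP//B3LYP-D3(BJ)/def2-SVP in the gas phase, came out 0.8 kcal/mol too large, which counts as a hit. From one member to the other, the barrier in electronic energy above the separated molecules at ωB97M-V/def2-TZVP//B3LYP-D3(BJ)/def2-SVP in the gas phase of the dimethoxymethyl member lies 1.2 kcal/mol above that of the 3-nitrophenyl member.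

Now look inside each transition state. Bond orders are Wiberg bond orders in the IAO basis and charges are IAO charges, at B3LYP-D3(BJ)/def2-SVP. The transition state is early in both members. C2 is bonded to O1. The bond to ask about now is O1-C3, then C8-O9. For this pair of bonds, at the transition state of the 3-nitrophenyl member, O1-C3 is less advanced than C8-O9.

How evenly do the two bonds change in each member? The synchronicity at the transition state of the dimethoxymethyl member, 0.69, is larger than that at the transition state of the 3-nitrophenyl member, 0.56. And the progress of those bonds and the charges on the atoms that join? The two members are about the same in the mean share of their change in bond order that the two forming bonds have made, the charge on O1, the charge on C8, the charge on C3 and the charge on O9, all at the transition state.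

At the end of the step, the reaction energy in electronic energy between the separate, relaxed molecules of the two sides at ωB97M-V/def2-TZVP//B3LYP-D3(BJ)/def2-SVP in the gas phase for the 3-nitrophenyl member, -29.0 kcal/mol, and that for the dimethoxymethyl member, -28.1 kcal/mol, are about the same. Last, look at the two barriers once more: the barrier in electronic energy above the separated molecules at B3LYP-D3(BJ)/def2-SVP in the gas phase for the dimethoxymethyl member, -0.8 kcal/mol, is higher than that for the 3-nitrophenyl member, -2.8 kcal/mol.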